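As drawn, `c1ccc([N+:4](=[CH2:9])[O-:5])cc1` has a methylene carbon, C9, double-bonded to N4. C9 bears two hydrogens and no other group. N4 carries a phenyl ring and O5, with a formal positive charge on nitrogen and a formal negative charge on oxygen. In `FC(F)(F)[C:6]#[CH:8]` a triple bond joins C6, which carries the trifluoromethyl group, to C8, which carries one hydrogen. C9 and O5 are the two ends that can bond to the triple bond, and each of them can meet either C6 or C8.

That gives a fork with two branches. On the substituted carbon at oxygen path C9-C8 and O5-C6 form, giving `FC(F)(F)[C:6]1=[CH:8][CH2:9][N:4](c2ccccc2)[O:5]1`. On the substituted carbon at carbon path C9-C6 and O5-C8 form, giving `FC(F)(F)[C:6]1=[CH:8][O:5][N:4](c2ccccc2)[CH2:9]1`. Each product is a five-membered ring in which N4 and O5 stay bonded to each other. On both paths C9-N4 drops to a single bond, and the triple bond between C6 and C8 ends up as the ring's double bond. The two paths differ in which of C6 and C8 receives C9 and which receives O5.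

From the structures the forecaster mistook C9 for the nitrone end with the larger frontier coefficient, which in the nitrone's donor orbital lies on the oxygen, O5. It expected the larger lobe of the alkyne's acceptor orbital to lie on C8, the carbon remote from the trifluoromethyl group. From its mistaken premise about C9, the forecaster argued that matching large lobe to large lobe should pair C9 with C8 and should leave O5 to bond to C6. The forecaster mistakenly judged that the trifluoromethyl group would approach the nitrogen side with its phenyl ring on the substituted carbon at carbon path (there it in fact sits beside the methylene carbon, C9, and it is the same number of bonds from the phenyl ring on both paths), and judged that it would sit beside the bare oxygen on the other path. The forecaster expected that the substituted carbon at oxygen path would have the lower barrier.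

What follows is electronic energy at ωB97M-V/def2-TZVP on geometries from B3LYP-D3(BJ)/def2-SVP in the gas phase wherever nothing else is named, with each barrier counted from the separated molecules. The blind forecast that the substituted carbon at oxygen path would have the lower barrier does not hold: the barrier in electronic energy above the separated molecules at ωB97M-V/def2-TZVP//B3LYP-D3(BJ)/def2-SVP in the gas phase on the substituted carbon at oxygen path, 5.5 kcal/mol, and that on the substituted carbon at carbon path, 5.1 kcal/mol, are about the same.

The geometries of the two saddle points come next. By bond order is meant the Wiberg bond order in the IAO basis, by charge the IAO charge, at B3LYP-D3(BJ)/def2-SVP. At each transition state the reacting atoms form a ring of five atoms. In the calculation, the saddle point of the substituted carbon at oxygen path has lengths of 2.25 Å for C9-C8 and 2.14 Å for O5-C6 at the transition state of the substituted carbon at oxygen path. The optimised structure on the substituted carbon at carbon path has lengths of 2.22 Å for C9-C6 and 2.12 Å for O5-C8 at the transition state of the substituted carbon at carbon path. C9-C6 and O5-C8 are about equally far along at the transition state of the substituted carbon at carbon path. Along the reaction coordinate, the transition state is early in both paths.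

Turning to the energies of these two structures, the barrier in electronic energy above the separated molecules at ωB97M-V/def2-TZVP//B3LYP-D3(BJ)/def2-SVP in the gas phase of the substituted carbon at carbon path and that of the substituted carbon at oxygen path lie 0.4 kcal/mol apart, which counts as about the same. The substituted carbon at carbon path and the substituted carbon at oxygen path lie too close to name a winner. The two five-membered products can be set beside each other as well: the reaction energy in electronic energy between the separate, relaxed molecules of the two sides at ωB97M-V/def2-TZVP//B3LYP-D3(BJ)/def2-SVP in the gas phase on the substituted carbon at oxygen path, -57.9 kcal/mol, is higher than that on the substituted carbon at carbon path, -60.8 kcal/mol.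

The charges at the saddle points remain to be examined. At the two ends of the nitrone unit, the two paths are about the same in the charge on C9 and the charge on O5, all at the transition state. The two carbons of the former triple bond are the atoms to compare next. The saddle point of the substituted carbon at oxygen path carries a charge of -0.21 e on C8 at the transition state of the substituted carbon at oxygen path and a charge of -0.05 e on C6. The saddle point of the substituted carbon at carbon path carries a charge of -0.16 e on C6 at the transition state of the substituted carbon at carbon path and a charge of -0.10 e on C8.

The last comparison uses the method that supplied the geometries, and there the barrier in electronic energy above the separated molecules at B3LYP-D3(BJ)/def2-SVP in the gas phase on the substituted carbon at oxygen path, 0.3 kcal/mol, and that on the substituted carbon at carbon path, -0.3 kcal/mol, are about the same.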